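`O=[N+]([O-])/[CH:9]=[CH:7]/[CH2:5][O:2][CH:4]=[CH2:6]`

A: Start with the ring of atoms in which the bonds change: C9, C7, C5, O2, C4 and C6. In the reactant `O=[N+]([O-])/[CH:9]=[CH:7]/[CH2:5][O:2][CH:4]=[CH2:6]` they stand as an open chain, with C9 bearing the nitro group at one end and the methylene carbon C6 at the other.

B: And the product?

A: `O=[N+]([O-])[C@H:9]([CH2:6][CH:4]=[O:2])[CH:7]=[CH2:5]`. C6-C9 forms. O2-C5 breaks. C4-O2 rises to a double bond and gives the aldehyde; C5-C7 rises to a double bond and gives the vinyl group. C6-C4 drops to a single bond, and C7-C9 drops to a single bond.

B: So one bond forms, one breaks, and four change their order. What shape do the reacting atoms take at the saddle point?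

A: A ring of six atoms, in the boat form.

B: Then the open questions. How high is the barrier? What does the step release? And how far does the barrier differ when the energy is taken at another level?

A: The convention comes before any energy: the level is B3LYP-D3(BJ)/def2-SVP in the gas phase and the energies are given in electronic energy, unless something else is named; a barrier is counted from the reactant at its lowest located minimum.

B: Begin with the geometry's own level.

A: For the saddle point the calculation finds a barrier of 34.0 kcal/mol in electronic energy above the reactant at its lowest located minimum at B3LYP-D3(BJ)/def2-SVP in the gas phase. Across the step it has a reaction energy of -16.1 kcal/mol in electronic energy between the separate, relaxed molecules of the two sides at B3LYP-D3(BJ)/def2-SVP in the gas phase.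

B: The other levels are single points on the structures optimised there?

A: Yes, on the saddle point and on the minima of both sides alike. I take them name by name. The neighbour by name yields a barrier of 37.3 kcal/mol in electronic energy above the reactant at its lowest located minimum at B3LYP/def2-SVP//B3LYP-D3(BJ)/def2-SVP in the gas phase.

B: And the shift?

A: In the computed energies, going from B3LYP-D3(BJ)/def2-SVP to B3LYP/def2-SVP//B3LYP-D3(BJ)/def2-SVP, in electronic energy in the gas phase, raises the barrier, counted from the reactant at its lowest located minimum, by 3.3 kcal/mol.

B: What of the reaction energy there?

A: It comes out as a reaction energy of -14.0 kcal/mol in electronic energy between the separate, relaxed molecules of the two sides at B3LYP/def2-SVP//B3LYP-D3(BJ)/def2-SVP in the gas phase.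

B: Next name, with its two basis sets.

A: With the one, the result is a barrier of 41.1 kcal/mol in electronic energy above the reactant at its lowest located minimum at M06-2X/6-31G(d)//B3LYP-D3(BJ)/def2-SVP in the gas phase. As for the shift, going from B3LYP-D3(BJ)/def2-SVP to M06-2X/6-31G(d)//B3LYP-D3(BJ)/def2-SVP, in electronic energy in the gas phase, raises the barrier, counted from the reactant at its lowest located minimum, by 7.1 kcal/mol.

B: And with the other?

A: There the saddle point stands at a barrier of 41.5 kcal/mol in electronic energy above the reactant at its lowest located minimum at M06-2X/def2-TZVP//B3LYP-D3(BJ)/def2-SVP in the gas phase. Against the geometry's own level, going from B3LYP-D3(BJ)/def2-SVP to M06-2X/def2-TZVP//B3LYP-D3(BJ)/def2-SVP, in electronic energy in the gas phase, raises the barrier, counted from the reactant at its lowest located minimum, by 7.5 kcal/mol.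

B: One level is left.

A: For it, going from B3LYP-D3(BJ)/def2-SVP to ωB97X-D/def2-SVP//B3LYP-D3(BJ)/def2-SVP, in electronic energy in the gas phase, raises the barrier, counted from the reactant at its lowest located minimum, by 7.4 kcal/mol.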